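The bonds to be made and broken are read from the labelled atoms of `CC(=O)[N-:3]/[N+:7](C)=[N:4]/C.CO/[CH:8]=[CH:5]/C>>CO[C@H:8]1[N:4](C)[N:7](C)[N:3](C(C)=O)[C@@H:5]1C`. The step drawn here, read from left to right, is a 1,3-dipolar cycloaddition of an azimine to an alkene. The azimine is an open chain of three nitrogen atoms. At one end stands N3, which carries the formal negative charge and an acetyl group, attached through its carbonyl carbon. N3 is joined to N7, which carries the formal positive charge and a methyl group. N7 is joined by the drawn double bond to N4, the other end of the chain, and N4 carries a methyl group of its own. The alkene has four carbon atoms and one oxygen atom. Its double bond joins C8 and C5 and is drawn trans: C8 bears a methoxy group and one hydrogen, C5 a methyl group and one hydrogen. Two bonds form, N4-C8 and N3-C5, so N4 meets the carbon with the methoxy group and N3 the carbon with the methyl group. N4-N7 drops to a single bond, and C8-C5 drops to a single bond. The product `CO[C@@H:8]1[C@@H:5](C)[N:3](C(C)=O)[N:7](C)[N:4]1C` holds a new saturated ring of five atoms, three nitrogen and two carbon. The formal charges are gone: N3, N7 and N4 are neutral, each with three single bonds. C8 now bears the methoxy group, one hydrogen and N4; C5 bears the methyl group, one hydrogen and N3, and both are drawn as stereocentres. The geometries come from B3LYP-D3(BJ)/def2-SVP; the barriers, electronic energies in the gas phase, count from the separated molecules. The transition state computed for this step is the exo one; the endo one lies lower in energy. Endo and exo go by the alkene's methyl group here, and not by its ether group. At B3LYP/def2-SVP this step's barrier is 19.9 kcal/mol, at B3LYP-D3(BJ)/def2-SVP 9.1 kcal/mol: a move by -10.8 kcal/mol. The 162 steps of its class computed alike show -10.3 kcal/mol in the median for that change, eight of ten between -11.6 kcal/mol and -8.5 kcal/mol: this step lies inside that span. What to allow for on a next step of this class computed alike: 1.8 kcal/mol around the barrier at B3LYP/def2-SVP with the class's median added, as in eight of ten or more of these steps. On this step itself 19.9 kcal/mol with the median added gives 9.6 kcal/mol, 0.5 kcal/mol from the 9.1 kcal/mol at B3LYP-D3(BJ)/def2-SVP: within that allowance; taken as it is, the barrier at B3LYP/def2-SVP misses that at B3LYP-D3(BJ)/def2-SVP by 10.8 kcal/mol; this step is one of the 162 steps counted. With the geometries unchanged, a better level, ωB97M-V/def2-TZVP, gives this step a barrier of 16.6 kcal/mol.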